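`C[CH:4]([O:9]N)[CH2:7][NH:8]N`

Two new bonds, C4-N8 and C7-O9, have to form and two old ones, C4-O9 and C7-N8, have to break in the step `C[CH:4]([O:9]N)[CH2:7][NH:8]N>>C[CH:4]([NH:8]N)[CH2:7][O:9]N`. In this step, as in every member of its class, a carbon-nitrogen bond forms, a carbon-oxygen bond forms, a carbon-nitrogen bond breaks and a carbon-oxygen bond breaks; the members are steps that start from one molecule, all from two public data sets and recomputed here. For the class it counts which bonds change and which of them share an atom, nothing else in the molecule; no member has more than 9 non-hydrogen atoms. The reactant is a neutral open-chain molecule of seven non-hydrogen atoms, built on a chain of three carbons. C4 is the middle carbon: it bears one hydrogen and a methyl group, is bonded to C7, and holds O9. O9 carries an amino group, which puts a nitrogen on the oxygen and leaves O9 with no hydrogen. C7 is the end methylene of the chain, with two hydrogens, and holds N8. N8 has one hydrogen and carries an amino group of its own, a nitrogen-nitrogen link at that end. Counting carbon neighbours, C4 has two, the methyl carbon and C7, and C7 has one. In the product C4 bears N8 with its hydrogen and amino group, and C7 bears O9 with its amino group. At the saddle point C4, N8, C7 and O9 form a ring of four atoms. One level throughout, B3LYP-D3(BJ)/def2-SVP, gas phase, geometries and harmonic frequencies included; in this class one molecule passes through the saddle point; each barrier is taken from the minimum at the reactant end of the path. To the electronic barrier is added the change in zero-point energy, the energy that a molecule's vibrations keep even at absolute zero. In electronic energy the barrier is 83.7 kcal/mol, with zero-point energy 79.6 kcal/mol: this step's correction comes to -4.1 kcal/mol. The class is counted over 104 steps: their median correction is -4.0 kcal/mol, and four in five of them fall between -4.6 kcal/mol and -2.8 kcal/mol; the step told here lies inside that range. With only the electronic barrier of a further step in hand: take off 4.0 kcal/mol, keep 1.2 kcal/mol as margin; at least four of five counted steps lay inside. 83.7 kcal/mol less 4.0 kcal/mol leaves 79.7 kcal/mol; computed: 79.6 kcal/mol; the gap, 0.1 kcal/mol, lies inside the margin.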